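What happens to the atoms in this step, and which bonds are new on the product side?

Start with the drawing, `C[N+:9](=[CH2:1])[CH-:6]/[C:5](C)=[C:7](/Cl)[CH3:2]>>C[N:9]([CH3:1])/[CH:6]=[C:5](/C)[C:7](Cl)=[CH2:2]`, and read the groups around the reacting atoms. On the left, C1 is a methylene end doubly bonded to N9, which bears the positive formal charge and a methyl group. N9 is also bonded to C6, a carbon with one hydrogen and the negative formal charge. C5 carries a methyl group and is doubly bonded to C7. C7 carries chlorine and the methyl group C2, which holds H2.

As drawn, from left to right, this step is a [1,6] shift of hydrogen from a methyl group, cis to the dipole on the far carbon of the vinyl group, to the methylene end of a vinyl azomethine ylide, giving an N-methyl-1-aminodiene.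

The right side is a neutral molecule, a chlorine-bearing diene with a dimethylamino group on C6. Its new bond is H2-C1, and H2-C2 is gone: H2 passes from C2 to C1. As drawn, N9-C1 drops to a single bond and C5-C6 rises to a double bond. C7-C5 drops to a single bond, and C2-C7 rises to a double bond.

Both levels are run on one set of geometries, from B3LYP-D3(BJ)/def2-SVP; electronic energies in the gas phase are used throughout; a reaction energy is the difference between the reactant and the product, each at its lowest located minimum. From B3LYP-D3(BJ)/def2-SVP to ωB97M-V/def2-TZVP this step's reaction energy goes from -21.9 kcal/mol to -24.8 kcal/mol: a shift of -2.9 kcal/mol. Among the 127 steps counted for this class, the shift has a median of -4.5 kcal/mol, eight of ten from -5.7 kcal/mol to -3.3 kcal/mol; this step, one of those counted, lies over that span. For a further step in this class, its reaction energy at B3LYP-D3(BJ)/def2-SVP less 4.5 kcal/mol stands for the one at ωB97M-V/def2-TZVP, allowing 1.2 kcal/mol (how far that span reaches from its median); the margin tells how well the one level can stand in for the other in this class, not how accurate either is. On this step: -21.9 kcal/mol less 4.5 kcal/mol gives -26.4 kcal/mol, against -24.8 kcal/mol at ωB97M-V/def2-TZVP; the two values lie 1.6 kcal/mol apart, outside the margin; the rule aside, 2.9 kcal/mol separates the value at B3LYP-D3(BJ)/def2-SVP from the value at ωB97M-V/def2-TZVP.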